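The forecaster could see the two drawn molecules, the product and the list of bonds that change. It could not see a single energy, length or bond order of the calculation. Partner A is `C[CH:8]([C:5](=[O:4])O)[C:3](C)(C)O`, which bears C3, O4, C5 and C8, and partner B is `[OH2:6]`, which bears H6 and O6. The product is `CC(O)C(O)(O)C(C)(C)O`.

What do the drawings demand? C3 leaves C8 and moves to the carboxyl carbon C5: C3-C8 breaks and C5-C3 forms. The oxygen of the second molecule takes the vacated place, and C8-O6 forms. Its hydrogen goes over to the carbonyl oxygen: O6-H6 breaks and O4-H6 forms. C5 ends up bearing two hydroxyl groups. The reacting atoms form a ring of six atoms at the transition state.

How high would the climb be? The forecaster reasoned that nothing is charged and that no acid or base helps, so a single passage should have to pay for the whole reorganisation. It thought that a neutral shift of carbon should be costly by itself. The forecaster argued that the water oxygen would be a weak nucleophile toward a saturated carbon, and that the carbonyl oxygen would be only a moderate acceptor for the proton. A very high barrier was therefore expected.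

What would the saddle point look like? The forecaster pictured the migration of C3 as needing to run a long way before O6 could engage C8, so it expected a late transition state. The contact between C8 and O6 should still be long. The transfer of H6 to O4 was expected to be clearly in progress, with that distance only somewhat stretched beyond a normal hydroxyl bond.

Now the geometry of the optimised saddle point, beginning with the migrating carbon. It has C3-C8 at 2.43 Å at the transition state and C5-C3 at 1.86 Å.

Next the incoming oxygen. The calculation finds C8-O6 at 2.19 Å. The forecast of 2.05 Å for C8-O6 was 0.14 Å too short, which counts as a hit.

Then the proton. The same structure shows O4-H6 at 1.63 Å, with O6-H6 at 1.02 Å. On this distance, the forecast of 1.25 Å for O4-H6 was 0.38 Å too short.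

How far have the bonds come? A convention is needed here: the charges are IAO charges and the bond orders are of Wiberg's kind, in the IAO basis, at B3LYP-D3(BJ)/def2-SVP. C3-C8 has covered 82% of the way to its product bond order at the transition state, and C5-C3 has covered 58% of the way to its product bond order. C8-O6 has covered 24% of the way to its product bond order, while O4-H6 has covered 21% of the way to its product bond order. The several forming and breaking bonds have made 40% of their change in bond order on average. As to the place of the saddle point on the path, the blind forecast that the transition state would be late does not hold: the transition state is early.

What remains is the energy. For what comes now, the level is M06-2X/def2-TZVP//B3LYP-D3(BJ)/def2-SVP in the gas phase and the energies are given in electronic energy, unless something else is named; a barrier is counted from the complex of the two partners. The end of the path lies at a reaction energy in electronic energy between the minima at the two ends of the path at M06-2X/def2-TZVP//B3LYP-D3(BJ)/def2-SVP in the gas phase that comes to 13.3 kcal/mol. The passage over the saddle point has a barrier in electronic energy above the complex of the two partners at M06-2X/def2-TZVP//B3LYP-D3(BJ)/def2-SVP in the gas phase that comes to 78.4 kcal/mol. The blind forecast of 68.0 kcal/mol for the barrier in electronic energy above the complex of the two partners at M06-2X/def2-TZVP//B3LYP-D3(BJ)/def2-SVP in the gas phase was 10.4 kcal/mol too low.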